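What does this beta-lactone come apart into, and what sits on the atoms that react?

Look at what is attached to the reacting atoms in the drawing: `CC[C@@:2]1(c2ccccc2Cl)[CH2:1][C:7](=O)[O:5]1>>CC[C:2](c1ccccc1Cl)=[O:5].O=[C:7]=[CH2:1]`.

As drawn, from left to right, this step is a [2+2] cycloreversion of a beta-lactone to a ketene and a carbonyl compound.

The ring of the lactone has four atoms: C1, C2, O5 and C7. C2 is the substituted corner, carrying an ethyl group and a phenyl ring with a chlorine on the ring carbon next to the point of attachment. It is also a stereocentre as drawn. C1 is a methylene group bonded to C2 and C7. C7 is the carbonyl carbon of the lactone, and O5 is the ring oxygen between C7 and C2.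

On the right stand two molecules. The first, `CC[C:2](=[O:5])c1ccccc1Cl`, is an aryl ethyl ketone whose carbonyl group is made of C2 and O5. The second, `[CH2:1]=[C:7]=O`, is ketene, with C1 as its methylene end and C7 as its carbonyl carbon.

C1-C2 breaks, and O5-C7 breaks. C1-C7 rises to a double bond, and C2-O5 rises to a double bond. No bond joins a pair of atoms that were apart in the lactone. The stereocentre at C2 is gone in the ketone, where C2 has three partners.

The two levels differ in how the energy is computed, not in the structures: the geometries are those of B3LYP-D3(BJ)/def2-SVP; a reaction energy is the difference between the separate, relaxed molecules of the two sides; the comparison is of electronic energies in the gas phase.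

At B3LYP/def2-SVP this step's reaction energy is 24.0 kcal/mol; at B3LYP-D3(BJ)/def2-SVP it is 30.9 kcal/mol, a shift of +6.9 kcal/mol.

Over 167 counted steps of this class, the median shift is +5.4 kcal/mol, with eight of ten between +3.8 kcal/mol and +6.6 kcal/mol; this step is among those counted and lies over that span.

With a further step of this class in hand, add 5.4 kcal/mol to its reaction energy at B3LYP/def2-SVP to estimate the one at B3LYP-D3(BJ)/def2-SVP, with a margin of 1.6 kcal/mol, as far as that span reaches from the median; what the margin covers is the shift's spread among the counted steps, not the error of either level.

Worked on this step, 24.0 kcal/mol plus 5.4 kcal/mol makes 29.4 kcal/mol; at B3LYP-D3(BJ)/def2-SVP the calculation gives 30.9 kcal/mol, 1.5 kcal/mol away, inside the margin; a step beyond the span's end nearer the median can still lie inside the margin, which is the span's longer side.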